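Notes to self on one step: `c1(ccccc1)-n1c(nn2cccc2c1=O)[C@H](C)N(c1nc(nc(n1)N)N)[C:4]([O:2][C:1](C)([CH3:9])C)=[O:6]>>[OH:6][C:4](N(c1nc(N)nc(n1)N)[C@@H](C)c1nn2cccc2c(=O)n1-c1ccccc1)=[O:2].C[C:1](C)=[CH2:9]`.

On seeing these structures the forecaster pictured a concerted cyclic elimination. The reaction is a loss of isobutene from a tert-butyl carbamate.

Reading the drawing: C4 carries O6 as its carbonyl oxygen, O2 links C4 to C1, and C9 is one of the three methyl carbons on C1, with H9 on it. C4 also sits on a nitrogen that bears a triazine ring with two amino groups. Two bonds break, O2-C1 and C9-H9, and O6-H9 forms.

The forecaster reasoned that tertiary C1 would carry positive charge very well. It expected a strongly polarized transition state, close to a tert-butyl cation tightly paired with a carbamate anion. The forecaster judged that O2-C1 would be the bond furthest advanced there, and strongly stretched. It expected the transfer of H9 to be less advanced, with H9 near the centre between C9 and O6 or a little short of it, so that C9-H9 would be clearly lengthened but not fully broken.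

On the barrier, the forecaster argued that the nitrogen on C4 would donate into the carbonyl and make O6 more basic. It reasoned that this should lower the barrier slightly. It reasoned too that the triazine ring would compete for the nitrogen's lone pair, and that a somewhat better leaving group would result. The forecaster concluded that these effects would largely offset. It argued that charge separation would be costly in the gas phase.

Now the energies. Counting starts at the reactant-side minimum, with gas-phase electronic energy. Both geometries and energies stem from OrbMol v2, which is a neural network potential. The potential was built to copy ωB97M-V/def2-TZVPD. A small network taught on like steps at the potential's target DFT level adjusted the electronic energies and left the geometries unchanged.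

The computation finds a barrier of 41.0 kcal/mol. The blind guess of 39.0 kcal/mol for the barrier came out 2.0 kcal/mol too low. For the step as a whole there is an energy change of 13.7 kcal/mol between the two end minima, with the products still together as one complex. One starting conformer lies behind the barrier.

Now the saddle point itself. Wiberg bond orders were taken from GFN2-xTB. In the reactant C4-O6 is drawn double and C4-O2 single. In the products C4-O6 becomes single, C4-O2 becomes double, and C1-C9 becomes double. The saddle point shows a bond order of 1.44 for C4-O6 at the transition state, a bond order of 1.52 for C4-O2 and a bond order of 1.38 for C1-C9.

Next, the new bond to hydrogen. Here the computation yields O6-H9 at 1.42 Å at the saddle with a bond order of 0.27 for O6-H9, and then O6-H9 measuring 0.98 Å at the path's product end.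

Now the bond at the tertiary carbon. The optimised structure carries a bond order of 0.14 for O2-C1 at the transition state. Its lengths are O2-C1 measuring 1.47 Å in the path's first minimum and O2-C1 measuring 2.26 Å at the transition state. The guess of 2.40 Å for O2-C1 lay 0.14 Å too long.

On the methyl carbon, C9-H9 breaks. The computed saddle point has a bond order of 0.54 for C9-H9. The distances are C9-H9 measuring 1.09 Å in the path's first minimum and C9-H9 measuring 1.25 Å at the saddle point. The guess of 1.27 Å for C9-H9 came out 0.02 Å too long. Zero-point energy is not part of the electronic energies, and a hydrogen moves in this step.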